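`C[N-:1][N+:6]#[C:9]c1ccc(Cl)cc1.FC(F)(F)[C:5]#[N:2]`

Two bonds have to be made on this board, C9-N2 and N1-C5, and the drawing marks none to break. Let us write the whole step out, with the labels on the reacting atoms, so that we are all reading the same atoms: `C[N-:1][N+:6]#[C:9]c1ccc(Cl)cc1.FC(F)(F)[C:5]#[N:2]>>C[n:1]1[n:6][c:9](-c2ccc(Cl)cc2)[n:2][c:5]1C(F)(F)F`. As drawn, from left to right, this step is a 1,3-dipolar cycloaddition of a nitrile imine to a cyano group.

Take the left-hand partner and walk along its chain. The methyl group stands on N1, which carries the negative formal charge. N1 is bonded to N6, which carries the positive formal charge. N6 is joined by a triple bond to C9, and C9 bears the chlorophenyl ring, with the chlorine para to C9. In the other partner, C5 bears the trifluoromethyl group and is joined by a triple bond to N2.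

Now we match the ends on the board. N1 pairs with C5 and C9 pairs with N2, so the chain of N1, N6 and C9 and the pair N2 and C5 close up into one ring. C9-N6 and N2-C5 are drawn as triple bonds on the left and as ring bonds on the right. Counted round, the ring in the product has five atoms, three nitrogens and two carbons. The methyl group stays on N1, the chlorophenyl ring on C9 and the trifluoromethyl group on C5.

With the ends matched, we walk along the path from the reactant end. Two conventions go in the corner of the board. Unless something else is named, an energy here is an electronic energy at B3LYP-D3(BJ)/def2-SVP in the gas phase and a barrier is counted from the complex of the two partners. Charges are IAO charges and bond orders are Wiberg bond orders in the IAO basis.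

The atoms to watch are C9 and N2 on one side, N1 and C5 on the other. 1% into the stretch of the path in which the bonds change, the electronic energy at B3LYP-D3(BJ)/def2-SVP in the gas phase stands at 2.3 kcal/mol above the complex of the two partners; C9-N2 is 2.66 Å long (bond order 0.06), N1-C5 is 2.43 Å long (0.11).

Where along the path does the transition state lie? 29% of the stretch of the path in which the bonds change lies before the transition state.

How high does it stand? In the calculation the climb comes out as a barrier of 4.1 kcal/mol above the complex of the two partners, in electronic energy at B3LYP-D3(BJ)/def2-SVP in the gas phase. Beside it stands a barrier of 5.1 kcal/mol above the complex of the two partners, in electronic energy at ωB97M-V/def2-TZVP//B3LYP-D3(BJ)/def2-SVP in the gas phase.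

How early or late is this transition state? At the transition state the two forming bonds stand, on average, at 15% of their change in bond order; under 40% counts as early and over 60% as late, so it is early; the per cent of the stretch measures something else, the place on the way. The path has a single stage.

Now the same two pairs, C9 with N2 and N1 with C5. 50% into the stretch of the path in which the bonds change, the electronic energy at B3LYP-D3(BJ)/def2-SVP in the gas phase stands at 0.4 kcal/mol below the complex of the two partners; C9-N2 is 2.14 Å long (bond order 0.42), N1-C5 is 1.91 Å long (0.51).

From the point at 50% of that stretch the energy has 86.0 kcal/mol yet to fall to the minimum at the product end of the path. The calculation gives a reaction energy that comes to -86.4 kcal/mol between the minima at the two ends of the path, in electronic energy at B3LYP-D3(BJ)/def2-SVP in the gas phase.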